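`CO[c:9]1[cH:6][cH:8]c(=O)o[cH:5]1.CO[C:3]#[C:7]C>>CO[C:9]1=[CH:6][C@@H:8]2C(=O)O[C@H:5]1[C:7](C)=[C:3]2OC`

`CO[c:9]1[cH:6][cH:8]c(=O)o[cH:5]1.C[C:7]#[C:3]C(F)(F)F>>CO[C:9]1=[CH:6][C@H:8]2C(=O)O[C@@H:5]1[C:7](C)=[C:3]2C(F)(F)F`

Taken from left to right as drawn, the one reaction is a Diels-Alder reaction of a 2-pyrone with an alkyne and so is the other.

One group differs between the two: on C3 stands a methoxy group in the methoxy member and a trifluoromethyl group in the trifluoromethyl member. Left-hand side of each: two molecules. One is the identical pyrone in both members, with a methoxy group on C9, its ring oxygen on C5 and its carbonyl carbon on C8. The other is an alkyne, C3 triple-bonded to C7, with a methyl group on C7. Right-hand side of each: one bicyclic molecule.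

For both reactions alike, the right-hand side has C8-C3 and C5-C7, two new bonds that the left-hand side lacks. As drawn, no bond breaks. C3-C7 drops to a double bond. C8-C6 drops to a single bond, and so does C9-C5, while C6-C9 rises to a double bond. C8 and C5 are now the bridgeheads, each with one hydrogen, linked by the carbonyl carbon and ring oxygen, by C6 and C9, and by C3 and C7.

Where the changed group sits: directly on C3, an atom whose bonds change, on both sides. On the left, C3 is an alkyne carbon. On the right, C3 is a carbon of the double bond C3-C7 and has C8 as a new neighbour.

Which member has the lower, that is the more negative, reaction energy is said only for differences above 1.0 kcal/mol; reactants and products keep the structures optimised at B3LYP-D3(BJ)/def2-SVP, at whichever level their energy is computed; gas phase and electronic energy are common to the four reaction energies; either member's reaction energy is a difference between the separate, relaxed molecules of the two sides: right-hand side less left-hand side.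

At B3LYP/def2-SVP the reaction energy of the methoxy member is -39.2 kcal/mol and that of the trifluoromethyl member -35.8 kcal/mol; the methoxy member's reaction energy is the lower of the two, by 3.4 kcal/mol.

The methoxy member has a reaction energy of -48.4 kcal/mol at B3LYP-D3(BJ)/def2-SVP, the trifluoromethyl member one of -45.3 kcal/mol; the methoxy member's reaction energy is the lower of the two, by 3.1 kcal/mol.

Run the trifluoromethyl member's reaction forwards and the methoxy member's backwards, on paper: the energy of that exchange is the trifluoromethyl member's reaction energy less the methoxy member's.

From B3LYP/def2-SVP to B3LYP-D3(BJ)/def2-SVP, -9.2 kcal/mol is the shift of the methoxy member's reaction energy and -9.5 kcal/mol that of the trifluoromethyl member's; that takes the difference from +3.4 kcal/mol to +3.1 kcal/mol: a change of 0.3 kcal/mol.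

From 315 reactions of this class 533 pairs were formed and counted: the median shift of a reaction energy is 8.9 kcal/mol in size, the median change of a difference 1.1 kcal/mol; eight in ten differences change by 2.3 kcal/mol or less; a lower member is named at B3LYP/def2-SVP in 419 pairs; at B3LYP-D3(BJ)/def2-SVP that member stays lower in 364, gives way in 4, and the call is too close in 51; this pair is part of that count.

For one more pair from the class, estimate the difference at B3LYP-D3(BJ)/def2-SVP by the one at B3LYP/def2-SVP; eight times out of ten the two lie within 2.3 kcal/mol; the lower member stays the lower in 364 of 419 pairs that can be ranked; single reaction energies are shifted at least twice as much, 8.9 kcal/mol against 1.1 kcal/mol in the median; the 2.3 kcal/mol reflects how the differences scatter, not how accurate either level is.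

For this pair the rule is off by 0.3 kcal/mol, a miss within the 2.3 kcal/mol that covers eight pairs in ten; at B3LYP/def2-SVP as at B3LYP-D3(BJ)/def2-SVP, the lower reaction energy belongs to the methoxy member.

How often such an estimate holds was counted on some computed cases of the class; for further cases it may hold less often.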